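`C=C[N:1]=[N+:4]=[N-:7].C1CC[C:6](=[CH2:9])C1`

Which bonds change when this azide and this alkene join, and what sits at the reacting atoms? A vinyl group sits on N1, one end of the azide chain, and C6, the substituted alkene carbon, is a member of a cyclopentane ring, while C9 at the other end of the double bond is a methylene end. The step as drawn is `C=C[N:1]=[N+:4]=[N-:7].C1CC[C:6](=[CH2:9])C1>>C=C[N:1]1[N:4]=[N:7][CH2:9][C:6]12CCCC2`. As drawn, from left to right, this step is a 1,3-dipolar cycloaddition of an azide to an alkene.

The left side holds two molecules. One is vinyl azide, `C=C[N:1]=[N+:4]=[N-:7]`, whose nitrogens N1, N4 and N7 form a chain with a formal positive charge on N4 and a formal negative charge on N7. The other is methylenecyclopentane, `[CH2:9]=[C:6]1CCCC1`, whose one double bond is C6-C9. The right side holds one molecule, `C=C[N:1]1[N:4]=[N:7][CH2:9][C:6]12CCCC2`, a spiro triazoline with no formal charges. Two bonds are new there. N1-C6 forms between the vinyl-bearing nitrogen and the ring carbon. N7-C9 forms between the other end of the azide chain and the methylene carbon. No drawn bond is lost outright; N1-N4 drops to a single bond, and C6-C9 drops to a single bond. The new ring has five atoms, N1, N4, N7, C9 and C6, and C6 is the spiro atom that it shares with the cyclopentane ring.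

Both reaction energies are taken between the separate, relaxed molecules of the two sides, the reactant side's energy being taken off the product side's; the level is B3LYP-D3(BJ)/def2-SVP in the gas phase, for geometries and harmonic frequencies too; the class is one in which two molecules become one. The electronic reaction energy of this step, -29.5 kcal/mol, becomes -25.2 kcal/mol with zero-point energy: the correction amounts to +4.3 kcal/mol. The correction is a change in zero-point energy, the energy that every vibration keeps even at absolute zero: two molecules end as one, so free motion has turned into further vibrations, and the product side holds more zero-point energy. For the 22,029 computed steps of whatever class in which two molecules become one, the largest with 28 non-hydrogen atoms, the correction has a median of +4.5 kcal/mol, and four in five lie between +3.4 kcal/mol and +5.6 kcal/mol; so a step of no known class is estimated by its electronic reaction energy plus 4.5 kcal/mol, with 1.1 kcal/mol as the margin. That count is mostly of cycloadditions, though, and a whole class of any kind can lie outside its margin. In this class by itself 636 steps are counted: a median correction of +4.0 kcal/mol, with four in five from +3.6 kcal/mol to +4.5 kcal/mol; the step told here stands inside that range. To estimate the reaction energy with zero-point energy of a further step of this class, add 4.0 kcal/mol to its electronic reaction energy and allow 0.5 kcal/mol, as far as that range reaches from the median; the two margins come from how far the corrections scatter; the error of the level itself is in neither. The coarser rule, worked on this step, gives -25.0 kcal/mol where the calculation has -25.2 kcal/mol: 0.2 kcal/mol apart, inside the coarser rule's margin of 1.1 kcal/mol. With the class known, -29.5 kcal/mol plus 4.0 kcal/mol comes to -25.5 kcal/mol, which leaves 0.3 kcal/mol to the computed -25.2 kcal/mol, inside the class's margin of 0.5 kcal/mol; on this step the rule by the count of molecules is the closer of the two.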